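`C[N+:6](C)([CH2:7][CH3:5])[O-:9]`

One bond has to be made, H5-O9, and two have to be broken, H5-C5 and C7-N6, in the reaction `C[N+:6](C)([CH2:7][CH3:5])[O-:9]>>[CH2:5]=[CH2:7].C[N:6](C)[OH:9]`. The step drawn here, read from left to right, is a Cope elimination. The molecule on the left is ethyldimethylamine oxide, overall neutral but with formal charges on two adjacent atoms: N6 is positive and O9, bonded to it, is negative. Besides O9, N6 carries two methyl groups and an ethyl group, attached through its methylene carbon C7. The methyl end of that ethyl group is C5, and H5 is one of the three hydrogens on C5. On the right stand two molecules with no formal charges. One is ethene, built from C5 and C7, and C5-C7 rises to a double bond. The other is dimethylhydroxylamine, in which N6 is an uncharged nitrogen bearing its two methyl groups and O9, and O9 bears the former H5 as a hydroxyl group.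

Each reaction energy is taken between the separate, relaxed molecules of the two sides; all energies are electronic energies in the gas phase; the geometries come from B3LYP-D3(BJ)/def2-SVP and stay the same at both levels. This step's reaction energy reads 3.9 kcal/mol at B3LYP/def2-SVP and 9.3 kcal/mol at B3LYP-D3(BJ)/def2-SVP; the shift is +5.4 kcal/mol. For this class (61 counted steps), the shift has its median at +8.2 kcal/mol; +6.5 kcal/mol to +10.3 kcal/mol holds eight of ten; this step is not among those counted; it lies under that span. For a further step in this class, the estimate of the reaction energy at B3LYP-D3(BJ)/def2-SVP is the value at B3LYP/def2-SVP plus 8.2 kcal/mol; the margin is 2.1 kcal/mol (how far the span above reaches from its median); it is the shift's spread that the margin measures: how near either level comes to the true value is another matter. Applied to this step, the rule turns 3.9 kcal/mol into 12.1 kcal/mol (plus 8.2 kcal/mol), against 9.3 kcal/mol at B3LYP-D3(BJ)/def2-SVP; 2.8 kcal/mol apart, outside the margin.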